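The bonds that have to be made and broken are marked by the labels in `C(=O)(c1ccco1)Nc1ccc(cc1)Nc1c2c(n(nc2)C)[n:6]cn1.c1cc(ccc1F)[CH2:3][Br:8]>>o1cccc1C(=O)Nc1ccc(Nc2nc[n+:6](c3c2cnn3C)[CH2:3]c2ccc(F)cc2)cc1.[Br-:8]`: N6-C3 forms and C3-Br8 breaks. The step is a halide displacement at carbon by a pyridine-type ring nitrogen. The substrate is a fused bicycle of a five-membered and a six-membered ring. In the substrate N6 carries no substituent and no formal charge; in the product it bears the fluorobenzyl group and a formal positive charge. C3 is the methylene carbon of the fluorobenzyl bromide, and Br8 appears among the products as bromide. How high is the barrier of this step? In which kind of energy is it quoted, and from which zero is it counted?

The neural network potential OrbMol v2 yielded the geometries and energies. Here barriers start from the isolated molecules, in gas-phase electronic energy, if nothing else is said. On this convention this step has a barrier that comes to 26.5 kcal/mol in electronic energy above the isolated molecules. The next kind of energy is free energy, with its low modes treated after Grimme. That treatment counts each vibration as something between an oscillator and a free rotor, and the softer the vibration, the closer it stands to the rotor. In this kind of energy the step has a barrier that comes to 41.3 kcal/mol in free energy (298 K and 1 atm, low modes treated after Grimme) above the isolated molecules. The barrier from the isolated molecules rises by 14.8 kcal/mol when free energy is used instead of electronic energy. The path was followed from one initial conformer.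

The second choice is the zero of the count. Two partners offer two zeros: the separated molecules, and the two partners held as one bound unit, a minimum of its own. The other zero gives the step a barrier that comes to 36.9 kcal/mol in electronic energy above the complex of both partners. The electronic barrier is 10.4 kcal/mol higher from the complex of the two partners than from the separated molecules. The same saddle point, taken in free energy, shows a barrier that comes to 37.0 kcal/mol in free energy above the partners' complex. The potential imitates ωB97M-V with def2-TZVPD.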